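In `CCOC(=O)c1ccc[c:2](-[c:8]2[n:7][o:9][c:6](=O)[o:1]2)c1` an aryl ring is joined through C2 to C8 of a five-membered dioxazolone ring. Going round that ring, C8 is doubly bonded to N7, N7 is singly bonded to O9, O9 to C6, C6 to O1, and O1 back to C8. C6 also carries a carbonyl oxygen outside the ring, so three oxygen atoms surround it. Next to C2 stand two ring carbons bearing hydrogen; one of them separates C2 from the carbon that holds the ethyl ester group, which places that group meta to the dioxazolone. The ester group carries no label, and none of its bonds changes in the step as drawn. The reaction as drawn is `CCOC(=O)c1ccc[c:2](-[c:8]2[n:7][o:9][c:6](=O)[o:1]2)c1>>CCOC(=O)c1ccc[c:2]([N:7]=[C:8]=[O:1])c1.O=[C:6]=[O:9]`. On the right stand the isocyanate `CCOC(=O)c1ccc[c:2]([N:7]=[C:8]=[O:1])c1` and carbon dioxide `O=[C:6]=[O:9]`, and no formal charge appears on either side. Atom by atom, the changes can be read off. N7 is doubly bonded to C8 on both sides, but its singly bonded partner changes: N7-O9 breaks and C2-N7 forms. C2-C8 breaks, so the aryl group passes from C8 to N7. C8 keeps O1, and C8-O1 rises to a double bond, which leaves N7, C8 and O1 as the isocyanate chain. C6-O1 breaks and O9-C6 rises to a double bond; C6 departs with O9 and its carbonyl oxygen as carbon dioxide. Three bonds break and one forms, and the five-membered ring is gone on the right. How high is the saddle point on this path?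

Each number in a solvent rests on single points at the gas-phase geometries, in electronic energy at B3LYP-D3(BJ)/def2-SVP, and is set against the gas phase; the barrier is counted from the minimum at the reactant end of the path; up to 0.5 kcal/mol counts as about the same. The calculation gives this step a barrier of 42.2 kcal/mol in the gas phase. The conductor-like model lowers the barrier by 0.5 kcal/mol in acetonitrile and lowers it by 0.3 kcal/mol in toluene: both count as about the same as in the gas phase. SMD lowers the barrier by 0.6 kcal/mol in acetonitrile and lowers it by 0.2 kcal/mol in toluene: the second counts as about the same as in the gas phase. The conductor-like model and SMD lie within 0.5 kcal/mol of each other in the barrier, for each solvent. Charges are IAO charges. The labelled atoms are C2 of the aryl ring and C8, N7, O9, C6 and O1 of the dioxazolone ring: C2-N7 forms; C2-C8, N7-O9 and C6-O1 break; C8-O1 and O9-C6 rise to double bonds. At the transition state the labelled atoms bear 0.35 e more charge, signs aside, than at the reactant end of the path. In every 100 steps computed alike whose labelled atoms bear over 0.10 e more charge, signs aside, at the transition state, acetonitrile in the conductor-like model lowers the barrier in 62, raises it in 17 and leaves it about the same in 21: this step belongs to the 21 with about the same barrier; in SMD acetonitrile lowers this step's barrier.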